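How high is the barrier when this alkyne meets the cyclohexyl azide, and how long are the forming bonds at the transition state?

Let us begin with the drawn structures: `[CH:3]#[C:1]c1c(C)c(=O)[nH]c(n1COCCO)=O.C1CCC(CC1)[N:9]=[N+:2]=[N-:4]>>C1C(CCCC1)[n:9]1[n:2][n:4][cH:3][c:1]1-c1n(c(=O)[nH]c(c1C)=O)COCCO`. On the left stands the substrate, a ring that carries a methyl group, two carbonyl groups and an ether side chain on nitrogen. It also carries a terminal alkyne, in which C1 is bonded to the ring and C3 is the terminal carbon with its hydrogen. Next to it stands the cyclohexyl azide, a chain of three nitrogens, N9, N2 and N4, with the cyclohexyl ring on N9. On the right, the product holds a new five-membered ring. Two bonds form between the partners: C3-N4 and C1-N9. In kind, the step is a cycloaddition of an azide to a terminal alkyne that gives the 1,5-triazole.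

Before any calculation, what could be reasoned from those drawings? The forecaster was shown the structures, the changing bonds, the method and what was asked, and no number. The forecaster reasoned that the barrier should come mainly from bending the azide and the alkyne out of their linear shapes. It reasoned that the ring on C1 should lower the alkyne's acceptor orbital and should reduce the barrier relative to a simple alkyne. The forecaster expected that ring to come close to the cyclohexyl-bearing nitrogen and to twist out of conjugation with the alkyne, which would weaken its effect. The forecaster argued that the attraction between the associated partners would be lost at the transition state and would add to the barrier.

The forecaster expected the two forming bonds to be unequal at the transition state. It reasoned that C3-N4 should be the shorter because it would join two open terminal atoms. It thought that the polarisation of the alkyne should make C3 the more electrophilic carbon. The forecaster expected C1-N9 to be the longer because it would join the two less accessible centres.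

Now for the energies. A neural network potential named OrbMol v2 yielded energies and geometries. The potential was fitted to ωB97M-V/def2-TZVPD. A small network trained on like steps at the potential's target DFT level corrected geometries and energies alike. Barriers count from the complex of the two partners, as gas-phase electronic energy. The overall change comes to a -66.3 kcal/mol reaction energy, from start to end of the path. The height of the step comes out as a 24.6 kcal/mol barrier. The blind guess of 21.5 kcal/mol for the barrier lies 3.1 kcal/mol under the calculated value. Only one starting conformer and arrangement of the partners was followed.

Next come the bonds themselves. GFN2-xTB provided charges and Wiberg bond orders. The closed ring shows C3-N4 of length 1.35 Å in the path's last minimum and a C1-N9 distance of 1.35 Å at the path's end. The two forming bonds carry a bond order of 0.31 for C3-N4 in the transition structure and a bond order of 0.24 for C1-N9. The bonds of the alkyne and azide units show a bond order of 2.51 for C3-C1, a bond order of 1.51 for N9-N2 and a bond order of 2.04 for N2-N4.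

That leaves the two lengths you asked about. At the terminal carbon, the computed structure has C3-N4 measuring 2.09 Å at the saddle. The forecast of 2.04 Å for C3-N4 is 0.05 Å shorter than the calculated value. At the ring-bearing alkyne carbon, the calculation finds C1-N9 measuring 2.14 Å in the transition state. The forecast of 2.24 Å for C1-N9 is 0.10 Å longer than the calculated value.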